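The forecaster of this case could see the reactants and the products, the bonds that change, the level of theory and the medium; it could see no number of the calculation, neither an energy nor a length nor a bond order. The step in question is `CCC(=O)C[N:4](C)C.C[CH2:8][Br:7]>>CCC(=O)C[N+:4](C)(C)[CH2:8]C.[Br-:7]`. The step drawn here, read from left to right, is a Menshutkin reaction (an amine with an alkyl halide). Partner A is `CCC(=O)C[N:4](C)C`, which bears N4, and partner B is `C[CH2:8][Br:7]`, which bears Br7 and C8.

Read off the drawing, N4 carries two methyl groups and a methylene group, and that methylene is joined to the ketone carbonyl carbon. C8 is the methylene carbon of the ethyl group and is bonded to Br7. The N4-C8 bond forms, the C8-Br7 bond breaks, and the neutral pair on the left gives a cation and a bromide anion on the right. The drawing leaves open how high the path climbs, how long the two changing bonds are at the saddle point, and where along the path that saddle point stands.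

The forecaster pictured a backside displacement at C8. It reasoned that the carbonyl group would pull some electron density through the intervening methylene. It thought that the lone pair of N4 would then be somewhat less available than in an amine without the ketone. It judged that this effect would be inductive only. C8 should be open to attack as a primary carbon, though the ethyl group should cost something against the simplest substrate. The polar medium should ease the separation of charge along the path. The forecaster concluded that the carbonyl group and the ethyl group would each add to the barrier of the simplest case. The C8-Br7 bond should be stretched beyond its normal length at the transition state. The forming N4-C8 bond should remain longer than a normal single bond there. The forecaster expected the two partial bonds to be of comparable progress. It concluded that the transition state would be central.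

In the calculation, the path runs in one stage. Take the leaving side of C8 as the opening question. The optimised structures have a C8-Br7 distance of 2.00 Å at the reactant end of the path and a C8-Br7 distance of 2.47 Å at the transition state. The forecast of 2.45 Å for C8-Br7 was 0.02 Å too short, which counts as a hit. On the side of the incoming nitrogen, the path ends at an N4-C8 distance of 1.53 Å at the product end of the path, and the saddle point has an N4-C8 distance of 2.32 Å at the transition state. The forecast of 2.05 Å for N4-C8 was 0.27 Å too short.

How high does the path climb? Unless something else is named, an energy here is an electronic energy at ωB97M-V/def2-TZVP on geometries from B3LYP-D3(BJ)/ma-def2-SVP (with p functions on hydrogen) in a conductor-like polarizable continuum model of acetonitrile, and a barrier is counted from the separated molecules; the geometries were optimised in that medium too. The barrier in electronic energy above the separated molecules in a conductor-like polarizable continuum model of acetonitrile, always with the saddle point and the minima on both sides as optimised at B3LYP-D3(BJ)/ma-def2-SVP (with p functions on hydrogen), comes to 8.4 kcal/mol at B3LYP-D3(BJ)/ma-def2-SVP (with p functions on hydrogen), 9.6 kcal/mol at B3LYP-D3(BJ)/def2-TZVP, 13.0 kcal/mol at PBE0-D3(BJ)/def2-TZVP, 14.5 kcal/mol at ωB97X-D/def2-TZVP and 14.6 kcal/mol at ωB97M-V/def2-TZVP. The blind forecast of 23.0 kcal/mol for the barrier in electronic energy above the separated molecules at ωB97M-V/def2-TZVP//B3LYP-D3(BJ)/ma-def2-SVP (with p functions on hydrogen) in a conductor-like polarizable continuum model of acetonitrile was 8.4 kcal/mol too high. The step as a whole comes with a -21.1 kcal/mol reaction energy in electronic energy between the separate, relaxed molecules of the two sides at ωB97M-V/def2-TZVP//B3LYP-D3(BJ)/ma-def2-SVP (with p functions on hydrogen) in a conductor-like polarizable continuum model of acetonitrile.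

The cost of reaching the saddle point can be divided between the partners. The 2.5 kcal/mol of electronic energy to distort partner A, the 17.3 kcal/mol of electronic energy to distort partner B and the electronic interaction energy of -11.4 kcal/mol between them add up to the barrier of 8.4 kcal/mol in electronic energy above the separated molecules at B3LYP-D3(BJ)/ma-def2-SVP (with p functions on hydrogen) in a conductor-like polarizable continuum model of acetonitrile. The continuum enters the barrier as a separate item. Going from the gas phase to a conductor-like polarizable continuum model of acetonitrile at B3LYP-D3(BJ)/ma-def2-SVP (with p functions on hydrogen), both on the geometries optimised in a conductor-like polarizable continuum model of acetonitrile, in electronic energy, lowers the barrier, counted from the separated molecules, by 8.2 kcal/mol. The orbitals of the separate partners place the HOMO of partner A at -5.7 eV at B3LYP-D3(BJ)/ma-def2-SVP (with p functions on hydrogen) and the LUMO of partner B at -0.6 eV at B3LYP-D3(BJ)/ma-def2-SVP (with p functions on hydrogen). The gap from the HOMO of partner B to the LUMO of partner A at B3LYP-D3(BJ)/ma-def2-SVP (with p functions on hydrogen), 6.9 eV, is larger than the gap from the HOMO of partner A to the LUMO of partner B at B3LYP-D3(BJ)/ma-def2-SVP (with p functions on hydrogen), 5.1 eV.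

The remaining questions concern charge and bond order. The charges are IAO charges and the bond orders are of Wiberg's kind, in the IAO basis, at B3LYP-D3(BJ)/ma-def2-SVP (with p functions on hydrogen). Br7 carries -0.17 e on Br7 at the reactant end of the path and -0.61 e on Br7 at the transition state. At C8 the values are -0.22 e on C8 at the reactant end of the path and -0.08 e on C8 at the transition state. Partner A has given up 0.24 e of charge at the transition state, and partner B has taken up 0.24 e of charge at the transition state.

At the saddle point the two partial bonds show a bond order of 0.28 for N4-C8 at the transition state and a bond order of 0.50 for C8-Br7. In terms of progress, N4-C8 stands at 30% of its change in bond order, and C8-Br7 stands at 47% of its change in bond order. On average the two forming and breaking bonds stand at 38% of their change in bond order. The calculation also assigns a synchronicity of 0.78 at the transition state. The blind forecast that the transition state would be central does not hold: the saddle point is early.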